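`O=[c:9]1[o:1][c:7](-c2ccc(-c3cc(F)cc(F)c3)o2)[n:4][s:3]1>>O=[C:9]=[O:1].Fc1cc(F)cc(-c2ccc([C:7]#[N+:4][S-:3])o2)c1`

`CCOc1ccc(-[c:7]2[n:4][s:3][c:9](=O)[o:1]2)o1>>CCOc1ccc([C:7]#[N+:4][S-:3])o1.O=[C:9]=[O:1]`

As drawn, from left to right, either reaction is a loss of carbon dioxide from a 1,3,4-oxathiazol-2-one to a nitrile sulfide.

The 3,5-difluorophenyl member and the ethoxy member share one core: a five-membered ring of two carbons, one oxygen, one nitrogen and one sulfur, with a furan ring attached to it. Going round the core, C9 carries the carbonyl oxygen and is bonded to O1 and S3. O1 is bonded to C7, C7 to N4, and N4 to S3, which closes the ring. C7 also carries the furan.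

In both reactions the ring is cut at two places: C7-O1 breaks and S3-C9 breaks. No new bond forms between atoms that started apart. C9 leaves with O1 and the carbonyl oxygen as carbon dioxide, and C9-O1 rises to a double bond. The other product keeps the furan, which now ends in a straight run of C7, N4 and S3. C7 is triply bonded to N4, N4 has a formal positive charge, and S3 has a formal negative charge.

The one change lies on the furan, at the carbon on the other side of the furan oxygen from the carbon bonded to C7. The 3,5-difluorophenyl member has a phenyl ring there, with two fluorines on it. The ethoxy member has an ethoxy group there, attached through its oxygen. This group is neither on a reacting atom nor next to one: the furan ring lies between it and C7.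

The kind of energy and the medium stay the same throughout: electronic energy, in the gas phase; the energies at both levels rest on the geometries optimised at B3LYP-D3(BJ)/def2-SVP; for either member a barrier is the height above the reactant at its lowest located minimum; which barrier is the lower is said only for gaps over 1.0 kcal/mol.

At B3LYP-D3(BJ)/def2-SVP the barrier is 35.4 kcal/mol for the 3,5-difluorophenyl member and 33.1 kcal/mol for the ethoxy member; the gap is 2.3 kcal/mol, and the lower barrier is the ethoxy member's.

The 3,5-difluorophenyl member comes to a barrier of 43.9 kcal/mol at ωB97M-V/def2-TZVP, the ethoxy member to one of 39.5 kcal/mol: the ethoxy member has the lower barrier, by 4.4 kcal/mol.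

The 3,5-difluorophenyl member's barrier moves by +8.5 kcal/mol from B3LYP-D3(BJ)/def2-SVP to ωB97M-V/def2-TZVP, the ethoxy member's by +6.4 kcal/mol; taken as the ethoxy member's barrier less the 3,5-difluorophenyl member's, the gap is -2.3 kcal/mol at B3LYP-D3(BJ)/def2-SVP and -4.4 kcal/mol at ωB97M-V/def2-TZVP, a move of 2.1 kcal/mol.

For the 189 pairs counted in this class, which 157 reactions make up, barriers move by 7.5 kcal/mol in the median, gaps by 0.4 kcal/mol, each taken without its sign; in eight of ten pairs the gap moves by 1.0 kcal/mol at most; the order that is called at B3LYP-D3(BJ)/def2-SVP, in 73 pairs, stands at ωB97M-V/def2-TZVP in 71, is turned round in none and is too close to call in 2; this pair is one of those counted.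

As for a further pair of this class, take the gap at B3LYP-D3(BJ)/def2-SVP as the estimate of the gap at ωB97M-V/def2-TZVP, usually to within 1.0 kcal/mol; the barriers themselves move at least twice as far: 7.5 kcal/mol in the median against 0.4 kcal/mol; these numbers are on the change of level alone, not on how true either level is.

With 2.1 kcal/mol, the move of this pair's gap lies beyond the allowance of 1.0 kcal/mol; and the order stands: the lower barrier is the ethoxy member's at B3LYP-D3(BJ)/def2-SVP and at ωB97M-V/def2-TZVP.

How often such an estimate holds was counted on some computed cases of the class; for further cases it may hold less often.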